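Student: Which bonds change in `C1C[C@@H]2[C@]3(OC(=O)[C:5]2=[CH2:1])[C@@H](CC[C@@H]3C)C(=C)C1.[C:8](F)(F)F>>C1(=C)[C@H]2[C@]3(OC(=O)[C:5]([C@@H]3CCC1)[CH2:1][C:8](F)(F)F)[C@H](CC2)C`, and how high does the barrier lie?

Tutor: C1-C8 is the bond to make, between the methylene carbon C1 and the radical carbon C8. C5-C1, the double bond between the two labelled alkene carbons of the substrate, falls to a single bond. Now look at what sits on these atoms. C8 carries three fluorine atoms. C1 carries two hydrogen atoms. C5 is bonded to C1, to the carbonyl carbon of the ring ester and to a ring carbon bearing one hydrogen. On the product side, C5 is drawn as the carbon with the unpaired electron. The other methylene group of the substrate appears unchanged on both sides.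

The change drawn is an attack of a carbon radical on the methylene end of an alkene that bears a carbonyl group.

Two questions come from these drawings. How far apart are C1 and C8 at the saddle? And how does C5-C1 there compare with the same bond in the substrate and the product?

The transition state has C1-C8 at 2.44 Å in the transition state, beside C5-C1 at 1.34 Å at the saddle point. The substrate side gives C5-C1 at 1.32 Å at the reactant end of the path, and the product side gives a C5-C1 separation of 1.48 Å at the path's product end. The product side also has C1-C8 measuring 1.52 Å at the product end of the path.

Now the energy: how high is this step, and where does it finish? For the energies, numbers mean gas-phase free energy (298 K, 1 atm, low modes treated after Grimme), measured from the partners' complex.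

Both energies and geometries are those of the neural network potential OrbMol v2.

This step has a barrier of 2.6 kcal/mol. For the product, the computation yields a -38.9 kcal/mol reaction energy, between the two end minima. Just one starting conformer and arrangement of the partners was followed. The potential was fitted to ωB97M-V/def2-TZVPD.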